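The question is which bonds change in the step `c1coc([C:11]2=[CH:3][CH2:5][CH2:10][CH:2]=[CH:6]2)c1.N#C/[CH:12]=[CH:1]/C#N>>c1coc(-[c:11]2[cH:6][cH:2][cH:10][cH:5][cH:3]2)c1.N#C[CH2:12][CH2:1]C#N`, and how high its barrier stands.

H5-C12 and H10-C1 are the two bonds to be made, and H5-C5 and C10-H10 are the two to be broken. The structures show where these atoms stand. The first partner, `[CH:2]1=[CH:6][C:11](c2ccco2)=[CH:3][CH2:5][CH2:10]1`, is a six-membered carbon ring that runs C11, C3, C5, C10, C2, C6 and back to C11, with a furan ring on C11. Its double bonds are drawn at C11-C3 and C2-C6, and C11 is bonded to C6. C5 and C10 are neighbouring methylene carbons, the two saturated atoms of the ring; C5 carries H5 and C10 carries H10. The second partner, `N#C/[CH:12]=[CH:1]/C#N`, has one carbon-carbon double bond, C12-C1, with a cyano group on each of its carbons.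

H5 goes from C5 to C12, and H10 goes from C10 to C1. The two hydrogens thus leave neighbouring ring carbons and arrive on neighbouring alkene carbons. No carbon-carbon bond forms or breaks: carbon-carbon bonds change in order alone. In the ring, C5-C10 gains double-bond character, and C5-C3 and C10-C2 gain it as well. C11-C3 and C2-C6, drawn double in the reactant, become bonds of a benzene ring, and that ring keeps the furan ring on C11, which gives `c1ccc(-c2ccco2)cc1`. In the other partner, C12-C1 drops to a single bond. That partner ends as `N#CCCC#N`, with its two cyano groups in place. No bond of the furan ring stands among those that change. What remains is the height of the saddle point between the complex of the two partners and these products.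

Energies are electronic, at B3LYP-D3(BJ)/def2-SVP; the barrier is counted from the complex of the two partners; each number in a solvent rests on single points at the gas-phase geometries and is set against the gas phase; 0.5 kcal/mol or less counts as about the same. The calculation gives this step a barrier of 26.2 kcal/mol in the gas phase. The conductor-like model lowers the barrier by 3.8 kcal/mol in acetonitrile and lowers it by 2.0 kcal/mol in toluene. SMD lowers the barrier by 3.8 kcal/mol in acetonitrile and lowers it by 1.7 kcal/mol in toluene. For each solvent the two continuum models, the conductor-like one and SMD, give barriers within 0.5 kcal/mol of each other. The charges are IAO charges. The named atoms are the ring carbons C11, C3, C5, C10, C2 and C6, the alkene carbons C12 and C1, and the hydrogens H5 and H10, and the bonds that change at them are H5-C12, H10-C1, H5-C5, C10-H10, C5-C10, C5-C3, C10-C2, C12-C1, C2-C6 and C11-C3. The named atoms bear about as much charge, whatever its sign, at the transition state as at the reactant end of the path. In every 100 steps computed alike whose named atoms bear about as much charge, signs aside, at the transition state, acetonitrile in the conductor-like model lowers the barrier in 46, raises it in 18 and leaves it about the same in 36: this step belongs to the 46 with the lower barrier; in SMD acetonitrile lowers this step's barrier. B3LYP-D3(BJ)/def2-SVP puts this step's gas-phase barrier too low: on the same geometries ωB97M-V/def2-TZVP gives 36.1 kcal/mol.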